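I start with the bonds in `O=[C:9]=[CH:2]/[CH:7]=[C:5](/c1ccc(C(F)(F)F)cc1)[CH:4]=[CH2:1]>>O=[C:9]1[CH2:1][CH:4]=[C:5](c2ccc(C(F)(F)F)cc2)[CH:7]=[CH:2]1`. One bond has to be made: C9-C1, between the ketene carbon and the methylene end of the vinyl group. No bond has to be broken outright. The rest is a shift of double bonds, and I go through it bond by bond. C9-C2 drops to a single bond. C7-C5 drops to a single bond. C4-C1 drops to a single bond. C2-C7 rises to a double bond. C5-C4 rises to a double bond. The carbonyl oxygen stays on C9, and the phenyl ring with its trifluoromethyl group stays on C5.

I walk the chain: C9, C2, C7, C5, C4, C1. That is six carbons in a row, and the two ends join, so a ring closes. The product has a six-membered ring, with C9 as its carbonyl carbon and C1 as its methylene group. As drawn, from left to right, this step is a six-electron ring closure of a dienylketene to a cyclohexa-2,4-dienone.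

Now the energy. I have one saddle point between two minima. Its geometry and those of the minima on both sides were optimised at B3LYP-D3(BJ)/def2-SVP. Every other level here is a single point on those geometries. So I have three questions. How high is the barrier? What does each change of level do to it? What is the reaction energy? Energies are given in electronic energy at B3LYP-D3(BJ)/def2-SVP in the gas phase, unless something else is named, and a barrier is counted from the minimum at the reactant end of the path.

I take the shifts before the barriers. Two of the other levels share one basis set, and the dispersion term is what separates them. Taking them in turn, in electronic energy in the gas phase, the change from B3LYP-D3(BJ)/def2-SVP to B3LYP/6-31G(d)//B3LYP-D3(BJ)/def2-SVP moves the barrier, counted from the minimum at the reactant end of the path, by 0.1 kcal/mol, which counts as about the same. For its partner, in electronic energy in the gas phase, the change from B3LYP-D3(BJ)/def2-SVP to B3LYP-D3(BJ)/6-31G(d)//B3LYP-D3(BJ)/def2-SVP moves the barrier, counted from the minimum at the reactant end of the path, by 0.4 kcal/mol, which counts as about the same. The remaining two levels share one functional and differ in basis set. Taking one of them, in electronic energy in the gas phase, the change from B3LYP-D3(BJ)/def2-SVP to M06-2X/6-311+G(d,p)//B3LYP-D3(BJ)/def2-SVP raises the barrier, counted from the minimum at the reactant end of the path, by 3.8 kcal/mol. For the other, in electronic energy in the gas phase, the change from B3LYP-D3(BJ)/def2-SVP to M06-2X/def2-TZVP//B3LYP-D3(BJ)/def2-SVP raises the barrier, counted from the minimum at the reactant end of the path, by 4.0 kcal/mol.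

Now I want the heights themselves, in the same order, with the geometry's own level at the head. On the geometries optimised at B3LYP-D3(BJ)/def2-SVP, the saddle point's and those of the minima on both sides, the barrier in electronic energy above the minimum at the reactant end of the path in the gas phase comes to 6.9 kcal/mol at B3LYP-D3(BJ)/def2-SVP, 7.0 kcal/mol at B3LYP/6-31G(d), 6.5 kcal/mol at B3LYP-D3(BJ)/6-31G(d), 10.7 kcal/mol at M06-2X/6-311+G(d,p) and 10.9 kcal/mol at M06-2X/def2-TZVP.

One question is left, and it concerns the other end of the path. The ring is closed there, and the carbonyl group now sits inside it. What separates the two minima? I start with a reaction energy in electronic energy between the minima at the two ends of the path at B3LYP-D3(BJ)/def2-SVP in the gas phase that comes to -27.8 kcal/mol. Next comes a reaction energy in electronic energy between the minima at the two ends of the path at B3LYP/6-31G(d)//B3LYP-D3(BJ)/def2-SVP in the gas phase that comes to -29.0 kcal/mol. Then I have a reaction energy in electronic energy between the minima at the two ends of the path at B3LYP-D3(BJ)/6-31G(d)//B3LYP-D3(BJ)/def2-SVP in the gas phase that comes to -29.0 kcal/mol. The next single point brings a reaction energy in electronic energy between the minima at the two ends of the path at M06-2X/6-311+G(d,p)//B3LYP-D3(BJ)/def2-SVP in the gas phase that comes to -27.2 kcal/mol. The series closes with a reaction energy in electronic energy between the minima at the two ends of the path at M06-2X/def2-TZVP//B3LYP-D3(BJ)/def2-SVP in the gas phase that comes to -26.5 kcal/mol.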